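`C/[C:3](C#N)=[N:6]/[CH:8]=[C:9](/C)N`

One bond has to be made, C3-C9, and three have to change order, C9-C8, C8-N6 and C3-N6, in the step `C/[C:3](C#N)=[N:6]/[CH:8]=[C:9](/C)N>>C[C:3]1(C#N)[N:6]=[CH:8][C:9]1(C)N`. In this step, as in every member of its class, a carbon-carbon bond forms, a carbon-nitrogen single bond becomes a double bond, a carbon-carbon double bond becomes a single bond and a carbon-nitrogen double bond becomes a single bond; the members are steps that start from one molecule, all from a public data set and recomputed here. The class takes in which changing bonds share an atom and leaves out all else in a structure; in size the members go up to 10 non-hydrogen atoms. The reactant is an open chain of four atoms in a row, C3, N6, C8 and C9, with a double bond at each end and the single bond C8-N6 in the middle. C3 carries a methyl group and a cyano group. N6 bears nothing beyond its two chain neighbours. C8 carries one hydrogen. C9 carries a methyl group and an amino group. The two chain ends, C3 and C9, are the atoms that have to join, and C3-C9 forms. C9-C8 drops to a single bond, C8-N6 rises to a double bond and C3-N6 drops to a single bond. New in the product is a four-membered ring of C3, N6, C8 and C9, with its double bond between N6 and C8. C3 and C9 are neighbouring ring carbons, each bonded to four non-hydrogen atoms: C3 holds its methyl and cyano groups, N6 and C9, and C9 its methyl and amino groups, C8 and C3. Geometries from B3LYP-D3(BJ)/def2-SVP; on them electronic energies in the gas phase, barriers from the minimum at the reactant end of the path. 43.1 kcal/mol at M06-2X/def2-TZVP, 41.0 kcal/mol at ωB97M-V/def2-TZVP: this step's barrier moves by -2.1 kcal/mol between the two. The class's own record, 289 steps computed alike: a median move of -2.1 kcal/mol, eight of ten from -2.8 kcal/mol to -1.5 kcal/mol: this step lies inside that span. For a next step of this class computed alike, add the class's median to its barrier at M06-2X/def2-TZVP and allow 0.7 kcal/mol either way for the barrier at ωB97M-V/def2-TZVP: of the steps counted, eight of ten or more bear that out. If nothing is added, this step's barrier at M06-2X/def2-TZVP is 2.1 kcal/mol off the one at ωB97M-V/def2-TZVP; adding the median gives 41.0 kcal/mol and leaves 0.0 kcal/mol: within the allowance. This step is itself among the 289 steps counted.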